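What could the forecaster see, and what not? It saw the structures, the bonds that change, the level and the medium. Energies, lengths and charges lay out of its sight.

The step as drawn is `C[C:4](=[O:2])[C:10](C1CCC1)=[C:9]=[O:6].FC(F)(F)[CH:3]=[O:1]>>C[C:4]1=[C:10](C2CCC2)[C:9](=[O:6])[O:1][C@@H:3](C(F)(F)F)[O:2]1`.

The step drawn here, read from left to right, is a [4+2] cycloaddition of an alpha-oxoketene with a carbonyl compound to a 1,3-dioxin-4-one.

Partner A is `C[C:4](=[O:2])[C:10](=[C:9]=[O:6])C1CCC1`, which bears O2, C4, O6, C9 and C10, and partner B is `[O:1]=[CH:3]C(F)(F)F`, which bears O1 and C3.

Two bonds form, O2-C3 and C9-O1. In the drawn product C4-C10 is a double bond, and O2-C4, C10-C9 and C3-O1 are single bonds. The methyl group stays on C4, the cyclobutyl ring stays on C10, and the trifluoromethyl group stays on C3.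

How tight should the two forming bonds be at the saddle point? The forecaster reasoned that C9 was the hardest electrophile and the most polarised partner here, so C9-O1 should be well advanced. It expected O2-C3 to stay the longer of the two, because O2 should be a weak nucleophile. The forecaster thought the trifluoromethyl group would help this bond too, but that it would still trail.

How high should the climb be? The forecaster reasoned that the trifluoromethyl group would lower the empty orbital of the aldehyde. That should make the aldehyde a much better partner than an ordinary alkyl aldehyde and should ease the climb from the complex of the two partners.

What should the saddle point look like? The forecaster pictured both forming bonds as still considerably longer than in the product and the ketene as only partly bent. It concluded that the transition state would be early.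

Now the calculation, and the lengths come first. The path runs in one stage, and its saddle point has O2-C3 at 1.98 Å at the transition state.

The forecast of 2.15 Å for O2-C3 was 0.17 Å too long.

The second forming bond comes out with C9-O1 at 2.12 Å.

The forecast of 1.75 Å for C9-O1 was 0.37 Å too short.

For scale, the optimised product has O2-C3 at 1.40 Å at the product end of the path and C9-O1 at 1.38 Å.

How far have the bonds come in electronic terms? Bond orders are Wiberg bond orders in the IAO basis and charges are IAO charges, at B3LYP-D3(BJ)/def2-SVP. The two forming bonds stand with an O2-C3 bond order of 0.29 at the transition state and a C9-O1 bond order of 0.19. O2-C3 stands at 28% of its change in bond order, and C9-O1 stands at 18% of its change in bond order. The two forming bonds have made 23% of their change in bond order on average, with a synchronicity of 0.79 at the transition state. Along the chain of partner A from O2 to C9 the computed values are an O2-C4 bond order of 1.56 at the transition state, a C4-C10 bond order of 1.21 and a C10-C9 bond order of 1.42. The carbonyl of partner B has a C3-O1 bond order of 1.64. The blind forecast that the transition state would be early holds: the saddle point is early.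

How much charge has crossed between the partners at that point? Partner A has given up 0.10 e of charge at the transition state, and partner B has taken up 0.10 e of charge at the transition state. As for the frontier orbitals of the separate partners, the gap from the HOMO of partner B to the LUMO of partner A at B3LYP-D3(BJ)/def2-SVP, 6.9 eV, is larger than the gap from the HOMO of partner A to the LUMO of partner B at B3LYP-D3(BJ)/def2-SVP, 4.5 eV.

Last comes the energy. Energies are given in electronic energy at PBE0-D3(BJ)/def2-TZVP//B3LYP-D3(BJ)/def2-SVP in the gas phase, unless something else is named, and a barrier is counted from the complex of the two partners. Over the whole step the calculation has a reaction energy in electronic energy between the minima at the two ends of the path at PBE0-D3(BJ)/def2-TZVP//B3LYP-D3(BJ)/def2-SVP in the gas phase that comes to -32.8 kcal/mol. For the saddle point it gives a barrier in electronic energy above the complex of the two partners at PBE0-D3(BJ)/def2-TZVP//B3LYP-D3(BJ)/def2-SVP in the gas phase that comes to 7.9 kcal/mol. The blind forecast of 12.0 kcal/mol for the barrier in electronic energy above the complex of the two partners at PBE0-D3(BJ)/def2-TZVP//B3LYP-D3(BJ)/def2-SVP in the gas phase was 4.1 kcal/mol too high.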